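Drawing first: `CCC[CH2:1][OH:4].CCOC[CH:2]=[O:9]>>CCC[CH:1]=[O:4].CCOC[CH2:2][OH:9]`. C1 carries a propyl chain, the hydroxyl oxygen O4 and H1. C2 carries the carbonyl oxygen O9 and a methylene group, and that methylene holds an ethoxy group. H1-C2 forms and H4-O9 forms, while H1-C1 breaks and O4-H4 breaks. C1-O4 gains double-bond character and C2-O9 drops to a single bond.

As drawn, from left to right, this step is an uncatalysed transfer of two hydrogens from an alcohol to a carbonyl group.

From the structures one would expect both hydrogens to travel in one cyclic arrangement with no metal to hold the two oxygens together. The forecaster reasoned that a partly negative hydrogen in flight between two carbons would be costly. The forecaster judged that moving two hydrogens with no catalyst would be the main cost of the barrier. The ether oxygen near C2 should help a little by making the carbonyl more electrophilic toward hydride. That oxygen should also destabilise the aldehyde slightly. The product alcohol could gain some stabilisation from an internal contact between its new hydroxyl and the ether oxygen. The forecaster concluded that the exchange should run downhill.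

Convention for these notes: unless the sentence names something else, read every energy as electronic energy at ωB97M-V/def2-TZVP on geometries from B3LYP-D3(BJ)/def2-SVP in the gas phase and every barrier as measured from the separated molecules. How high does the saddle point sit? The calculation gives a barrier that comes to 25.5 kcal/mol above the separated molecules, in electronic energy at ωB97M-V/def2-TZVP//B3LYP-D3(BJ)/def2-SVP in the gas phase. The blind forecast of 43.0 kcal/mol for the barrier in electronic energy above the separated molecules at ωB97M-V/def2-TZVP//B3LYP-D3(BJ)/def2-SVP in the gas phase came out 17.5 kcal/mol too high.

The same saddle point also carries a barrier that comes to 31.8 kcal/mol above the complex of the two partners, in electronic energy at ωB97M-V/def2-TZVP//B3LYP-D3(BJ)/def2-SVP in the gas phase. The gap between the two zeros is worth writing down for the geometry's own level: counted from the complex of the two partners the barrier in electronic energy at B3LYP-D3(BJ)/def2-SVP in the gas phase is 10.2 kcal/mol higher than counted from the separated molecules. One caution: in a basis of this size each partner borrows the other's basis functions once the two are close, which lowers the complex and the transition state by a few kcal/mol against the separated molecules (basis-set superposition).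

Next, the same saddle point and the same minima under other levels. Side by side, the barrier in electronic energy above the separated molecules in the gas phase, always with the saddle point and the minima on both sides as optimised at B3LYP-D3(BJ)/def2-SVP, comes to 15.9 kcal/mol at B3LYP-D3(BJ)/def2-SVP, 22.8 kcal/mol at M06-2X/6-31G(d), 18.4 kcal/mol at PBE0-D3(BJ)/def2-TZVP and 25.5 kcal/mol at ωB97M-V/def2-TZVP. Taking the shifts one at a time, going from B3LYP-D3(BJ)/def2-SVP to M06-2X/6-31G(d)//B3LYP-D3(BJ)/def2-SVP, in electronic energy in the gas phase, raises the barrier, counted from the separated molecules, by 6.9 kcal/mol. Likewise, going from B3LYP-D3(BJ)/def2-SVP to PBE0-D3(BJ)/def2-TZVP//B3LYP-D3(BJ)/def2-SVP, in electronic energy in the gas phase, raises the barrier, counted from the separated molecules, by 2.5 kcal/mol.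

Now where the step leads. The path shows a reaction energy that comes to -3.3 kcal/mol between the minima at the two ends of the path, in electronic energy at ωB97M-V/def2-TZVP//B3LYP-D3(BJ)/def2-SVP in the gas phase. The geometry's own level gives a reaction energy that comes to -3.2 kcal/mol between the minima at the two ends of the path, in electronic energy at B3LYP-D3(BJ)/def2-SVP in the gas phase. The calculation has a reaction energy that comes to -4.9 kcal/mol between the separate, relaxed molecules of the two sides, in electronic energy at ωB97M-V/def2-TZVP//B3LYP-D3(BJ)/def2-SVP in the gas phase. The blind forecast of -3.0 kcal/mol for the reaction energy in electronic energy between the separate, relaxed molecules of the two sides at ωB97M-V/def2-TZVP//B3LYP-D3(BJ)/def2-SVP in the gas phase came out 1.9 kcal/mol too high, which counts as a hit.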